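`Cl[C:7]#[N+:5][O-:1].CC/[CH:2]=[CH:9]/[N+](=O)[O-]>>CC[C@@H:2]1[C:7](Cl)=[N:5][O:1][C@H:9]1[N+](=O)[O-]`

`Cl[C:7]#[N+:5][O-:1].CC(C)/[CH:2]=[CH:9]/[N+](=O)[O-]>>CC(C)[C@@H:2]1[C:7](Cl)=[N:5][O:1][C@H:9]1[N+](=O)[O-]`

Taken from left to right as drawn, the one reaction is a 1,3-dipolar cycloaddition of a nitrile oxide to an alkene and so is the other.

Same in both, the ethyl member and the isopropyl member: the left-hand side holds two molecules. One is the nitrile oxide, with chlorine on C7, a triple bond from C7 to N5, a formal plus charge on N5 and a formal minus charge on O1. The other is an alkene with a double bond between C2 and C9 and a nitro group on C9. The right-hand side is one molecule, built on a five-membered ring: O1, N5, C7, C2, C9, with C9 closing back to O1.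

Now the bond changes, the same for both members. C7-C2 forms. O1-C9 forms. C7-N5 drops to a double bond, and C2-C9 drops to a single bond. No connection between labelled atoms is gone. The formal charges on N5 and O1 are gone.

The one group that changes sits on C2: an ethyl group in the ethyl member, an isopropyl group in the isopropyl member. Note the attachment carbon: it carries one methyl group in ethyl, two in isopropyl. On the left-hand side, this group is directly on an alkene carbon, next to C9. On the right-hand side, it is directly on a ring carbon, bonded to both C7 and C9. Either way, it stands on an atom whose bonds change.

Lower means further towards the negative; at 1.0 kcal/mol or less apart, two reaction energies are too close to call; the structures of reactants and products were optimised once, at B3LYP-D3(BJ)/def2-SVP, and both levels use them; neither the kind of energy nor the medium changes: each number is an electronic reaction energy in the gas phase; both reaction energies are defined alike: the difference between the separate, relaxed molecules of the two sides, with the left-hand side subtracted.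

At B3LYP-D3(BJ)/def2-SVP, -52.1 kcal/mol is computed as the reaction energy of the ethyl member, -53.2 kcal/mol as that of the isopropyl member, so that the isopropyl member lies 1.1 kcal/mol lower.

At B3LYP-D3(BJ)/def2-TZVP the reaction energy of the ethyl member is -47.7 kcal/mol and that of the isopropyl member -48.4 kcal/mol, 0.7 kcal/mol from each other: no lower member is named.

Subtracting the ethyl member's reaction energy from the isopropyl member's gives the energy of a formal exchange: the isopropyl member's reaction forwards, the ethyl member's backwards.

From B3LYP-D3(BJ)/def2-SVP to B3LYP-D3(BJ)/def2-TZVP, +4.4 kcal/mol is the shift of the ethyl member's reaction energy and +4.8 kcal/mol that of the isopropyl member's; with its sign, the difference is -1.1 kcal/mol before and -0.7 kcal/mol after the change, 0.4 kcal/mol apart.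

For this class the count runs over 865 pairs, which draw on 961 reactions: one reaction energy shifts by 4.4 kcal/mol and a pair's difference by 0.5 kcal/mol (median sizes); in eight pairs out of ten the difference changes by 0.9 kcal/mol at most; of 624 pairs with a lower member at B3LYP-D3(BJ)/def2-SVP, that member is still the lower at B3LYP-D3(BJ)/def2-TZVP in 541, the other one in none, and the call is too close in 83; this pair was itself counted.

If the pair is a new one of this class, the difference at B3LYP-D3(BJ)/def2-SVP is kept as the estimate at B3LYP-D3(BJ)/def2-TZVP, with 0.9 kcal/mol either way covering eight cases out of ten; in 541 of the 624 ranked pairs the lower member stays the same; for a single reaction energy the median shift is 4.4 kcal/mol, two times the difference's 0.5 kcal/mol or more; the accuracy of either level is not what these counts test.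

For this pair the rule is off by 0.4 kcal/mol, a miss within the 0.9 kcal/mol that covers eight pairs in ten; the isopropyl member lies lower at B3LYP-D3(BJ)/def2-SVP, while at B3LYP-D3(BJ)/def2-TZVP no lower member can be named.

How often such an estimate holds was counted on some computed cases of the class; for further cases it may hold less often.

The reaction energies are better taken from ωB97M-V/def2-TZVP, which on the same geometries gives -59.8 kcal/mol for the ethyl member and -60.7 kcal/mol for the isopropyl member.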